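Which groups sit on the atoms that react? The reaction as drawn is `O=C1CC[N+:6](=[CH2:2])[N-:7]1.Fc1ccccc1C[C:9]#[CH:1]>>O=C1CC[N:6]2[CH2:2][CH:1]=[C:9](Cc3ccccc3F)[N:7]12`. The first molecule is a five-membered ring that holds a carbonyl group and two adjacent nitrogens. In that ring, N6 bears the formal positive charge and the exocyclic methylene C2. Its neighbour N7 bears the formal negative charge and stands next to the carbonyl carbon. In the alkyne, C1 carries one hydrogen, and C9 carries a methylene group joined to a phenyl ring with an ortho fluorine.

Which bonds must change? C2-C1 forms and N7-C9 forms. C2-N6 drops to a single bond, and C1-C9 drops to a double bond. A new ring closes through N6, C2, C1, C9 and N7. As drawn, from left to right, this step is a 1,3-dipolar cycloaddition of an azomethine imine to an alkyne.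

How high should the barrier be? The forecaster judged the alkyne to be neither strongly activated nor deactivated. It reasoned that the negative charge of the dipole would spread onto the carbonyl oxygen, and that this would raise the barrier above that of a bare azomethine imine.

And how far down should the product lie? The forecaster reasoned that two pi bonds would be traded for two sigma bonds, and that the charge separation of the dipole would be quenched. It expected the fused five-membered rings of the product to cost little.

What does the calculation say of the barrier? For the energies from here on, unless something else is named, barriers are counted from the complex of the two partners and given in electronic energy, in the gas phase, at ωB97M-V/def2-TZVP//B3LYP-D3(BJ)/def2-SVP. The saddle point stands at a barrier of 15.5 kcal/mol in electronic energy above the complex of the two partners at ωB97M-V/def2-TZVP//B3LYP-D3(BJ)/def2-SVP in the gas phase. The blind forecast of 19.0 kcal/mol for the barrier in electronic energy above the complex of the two partners at ωB97M-V/def2-TZVP//B3LYP-D3(BJ)/def2-SVP in the gas phase proved 3.5 kcal/mol too high.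

Does that figure depend on the level used for the energy? On the same structures, with the saddle point and the minima on both sides kept as optimised at B3LYP-D3(BJ)/def2-SVP, the barrier in electronic energy above the complex of the two partners in the gas phase comes to 11.8 kcal/mol at B3LYP-D3(BJ)/def2-SVP, 15.4 kcal/mol at M06-2X/6-311+G(d,p), 13.4 kcal/mol at M06-2X/6-31G(d), 16.6 kcal/mol at M06-2X/def2-TZVP and 15.5 kcal/mol at ωB97M-V/def2-TZVP.

How does each of these compare with the level that made the geometries? With B3LYP-D3(BJ)/def2-SVP as the reference, M06-2X/6-31G(d)//B3LYP-D3(BJ)/def2-SVP gives a barrier, counted from the complex of the two partners, that is 1.6 kcal/mol higher, in electronic energy in the gas phase. In the same way, with B3LYP-D3(BJ)/def2-SVP as the reference, M06-2X/6-311+G(d,p)//B3LYP-D3(BJ)/def2-SVP gives a barrier, counted from the complex of the two partners, that is 3.6 kcal/mol higher, in electronic energy in the gas phase. Likewise, with B3LYP-D3(BJ)/def2-SVP as the reference, M06-2X/def2-TZVP//B3LYP-D3(BJ)/def2-SVP gives a barrier, counted from the complex of the two partners, that is 4.8 kcal/mol higher, in electronic energy in the gas phase.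

Where does the step lead? The path ends with a reaction energy of -54.2 kcal/mol in electronic energy between the minima at the two ends of the path at B3LYP-D3(BJ)/def2-SVP in the gas phase. The second figure is a reaction energy of -53.3 kcal/mol in electronic energy between the minima at the two ends of the path at ωB97M-V/def2-TZVP//B3LYP-D3(BJ)/def2-SVP in the gas phase. The blind forecast of -50.0 kcal/mol for the reaction energy in electronic energy between the minima at the two ends of the path at ωB97M-V/def2-TZVP//B3LYP-D3(BJ)/def2-SVP in the gas phase proved 3.3 kcal/mol too high.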